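`N#CC[N:9]=[N+:5]=[N-:7].C[C:2](C)=[CH2:6]>>C[C:2]1(C)[N:7]=[N:5][N:9](CC#N)[CH2:6]1`

`N#CC[N:9]=[N+:5]=[N-:7].CCO[C:2](C)=[CH2:6]>>CCO[C@@:2]1(C)[N:7]=[N:5][N:9](CC#N)[CH2:6]1`

The pair shown is made of two reactions of a single class: from left to right as drawn, a 1,3-dipolar cycloaddition of an azide to an alkene each time.

One methyl group on C2 of the methyl member is an ethoxy group in the ethoxy member: that is the single change between the two structures. On the left-hand side of each reaction stand two molecules. One is the same azide in both, a chain of N9, N5 and N7 with the cyanomethyl group on N9. The other is an alkene with a methylene end at C6 and a substituted carbon at C2. In the methyl member C2 bears two methyl groups; in the ethoxy member it bears one methyl group and the ethoxy group. On the right-hand side of each reaction stands one molecule with a ring of five atoms: N9, N5, N7, C2 and C6. Two bonds are new there, N9-C6 and N7-C2. C6-C2 drops to a single bond, and N9-N5 drops to a single bond. The formal charges on N5 and N7 are gone. On both sides the ethoxy group sits on C2, an atom whose bonds change, with its oxygen on C2 and its ethyl part further off. In the ethoxy member C2 on the right-hand side carries four different groups and is drawn as one configuration.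

Gas phase and electronic energy are common to the four reaction energies; right-hand side less left-hand side, taken between the separate, relaxed molecules of the two sides: that is either member's reaction energy; the same structures, those optimised at B3LYP-D3(BJ)/def2-SVP, are used at both levels; lower means further towards the negative; at 1.0 kcal/mol or less apart, two reaction energies are too close to call.

At M06-2X/def2-TZVP the methyl member shows a reaction energy of -32.0 kcal/mol, the ethoxy member one of -28.0 kcal/mol; the difference comes to 4.0 kcal/mol, and the lower value belongs to the methyl member.

The methyl member has a reaction energy of -35.1 kcal/mol at ωB97M-V/def2-TZVP, the ethoxy member one of -31.5 kcal/mol; the two differ by 3.6 kcal/mol, with the methyl member the lower.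

The difference, the ethoxy member's reaction energy less the methyl member's, is itself a reaction energy: that of a formal exchange, the ethoxy member's reaction run forwards and the methyl member's run backwards.

Between M06-2X/def2-TZVP and ωB97M-V/def2-TZVP the shifts in reaction energy are -3.1 kcal/mol for the methyl member, -3.5 kcal/mol for the ethoxy member; with its sign, the difference is +4.0 kcal/mol before and +3.6 kcal/mol after the change, 0.4 kcal/mol apart.

In this class, where 490 pairs of 505 reactions are counted, this change of level shifts a reaction energy by 3.4 kcal/mol and the difference within a pair by 0.2 kcal/mol, median sizes; in eight pairs out of ten the difference changes by at most 0.4 kcal/mol; a lower member can be named at M06-2X/def2-TZVP in 333 pairs: at ωB97M-V/def2-TZVP the same member is lower in 317, the other in none, and the call is too close in 16; this pair is part of that count.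

Given a further pair from this class, the difference at M06-2X/def2-TZVP serves as the estimate at ωB97M-V/def2-TZVP, to within 0.4 kcal/mol eight times out of ten; of the 333 ranked pairs the ranking survives in 317; single reaction energies are shifted at least twice as much, 3.4 kcal/mol against 0.2 kcal/mol in the median; the 0.4 kcal/mol reflects how the differences scatter, not how accurate either level is.

This pair: a change of 0.4 kcal/mol in the difference, within the 0.4 kcal/mol that covers eight pairs in ten; at M06-2X/def2-TZVP as at ωB97M-V/def2-TZVP, the lower reaction energy belongs to the methyl member.

How often such an estimate holds was counted on some computed cases of the class; for further cases it may hold less often.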